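`CO[C:6](=[O:4])[CH-:9][N+:5]#[C:8]c1ccc(F)cc1>>CO[c:6]1[o:4][c:8](-c2ccc(F)cc2)[n:5][cH:9]1`

`CO[C:6](=[O:4])[CH-:9][N+:5]#[C:8]c1ccc(C(C)=O)cc1>>CO[c:6]1[o:4][c:8](-c2ccc(C(C)=O)cc2)[n:5][cH:9]1`

Taken from left to right as drawn, each of the two reactions is a ring closure of a C-acyl nitrile ylide to an oxazole.

One group separates the two structures: where the 4-fluorophenyl member has a 4-fluorophenyl group on C8, the 4-acetylphenyl member has a 4-acetylphenyl group on C8. That group stands on C8 on both sides of each reaction, so it is attached directly to an atom whose bonds change. The fluorine atom or the acetyl group itself lies further off, at the para position of the benzene ring, with the atoms of that ring between it and C8.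

On the left-hand side of each member stands an open chain. C8 is triply bonded to N5, which carries a formal positive charge and is joined to C9. C9 carries a formal negative charge and one hydrogen, and it is joined to C6, the carbonyl carbon of a methyl ester, whose carbonyl oxygen is O4. On the right-hand side stands a neutral oxazole, a five-membered ring of O4, C8, N5, C9 and C6.

The one new bond in both members is C8-O4, and it closes the ring. No connection between two atoms is lost. Written with alternating bonds, the ring has C6-O4 dropped to a single bond and C9-C6 risen to a double bond, while C8-N5, triple on the left, is double on the right. The two formal charges of the left-hand side are gone on the right.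

Which member has the lower, that is the more negative, reaction energy is said only for differences above 1.0 kcal/mol; only the level changes; the reaction energies stay electronic and in the gas phase; the same structures, those optimised at B3LYP-D3(BJ)/def2-SVP, are used at both levels; right-hand side less left-hand side, taken between the reactant and the product, each at its lowest located minimum: that is either member's reaction energy.

At M06-2X/def2-TZVP the reaction energy of the 4-fluorophenyl member is -30.2 kcal/mol and that of the 4-acetylphenyl member -27.9 kcal/mol; the 4-fluorophenyl member's reaction energy is the lower of the two, by 2.3 kcal/mol.

The reaction energies at ωB97M-V/def2-TZVP are -30.7 kcal/mol (the 4-fluorophenyl member) and -30.7 kcal/mol (the 4-acetylphenyl member); the two are the same to the tenth: too close to call.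

Subtracting the 4-fluorophenyl member's reaction energy from the 4-acetylphenyl member's gives the energy of a formal exchange: the 4-acetylphenyl member's reaction forwards, the 4-fluorophenyl member's backwards.

As the level changes, the 4-fluorophenyl member's reaction energy shifts by -0.5 kcal/mol, the 4-acetylphenyl member's by -2.8 kcal/mol; the difference was +2.3 kcal/mol and becomes 0.0 kcal/mol: a change of 2.3 kcal/mol.

For 40 counted pairs from 41 reactions of the class, a pair's difference changes by a median of 0.4 kcal/mol, against 1.4 kcal/mol for a reaction energy alone, both as sizes; in eight pairs out of ten the change is 1.1 kcal/mol or less; 27 pairs can be ranked at M06-2X/def2-TZVP, and at ωB97M-V/def2-TZVP the ranking is unchanged in 25, reversed in none and lost, as too close, in 2; this pair was itself counted for the class.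

For one more pair from the class, take the difference at ωB97M-V/def2-TZVP to be its value at M06-2X/def2-TZVP: within 1.1 kcal/mol of that value eight times out of ten; in 25 of the 27 ranked pairs the lower member stays the same; a difference changes by 0.4 kcal/mol in the median, a reaction energy on its own shifts by 1.4 kcal/mol: at least twice as much; what is measured is the change of level, not the error of either level.

The rule, applied to this pair, misses by 2.3 kcal/mol, outside the 1.1 kcal/mol allowed; and a ranking is possible at M06-2X/def2-TZVP (the 4-fluorophenyl member lower) but not at ωB97M-V/def2-TZVP.

How often such an estimate holds was counted on some computed cases of the class; for further cases it may hold less often.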